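What barrier and what transition state belong to the loss of sulfur dioxide from the five-membered ring `O=[S:8]1(=O)[CH2:1][CH:4]=[C:5](c2cccc(F)c2)[CH2:6]1`? The forecaster could see the structures, the bonds that change, the level, the medium and what was asked; it could see no length, no energy and no charge of the calculation.

The ring as drawn has five members, one sulfur and four carbons. S8 bears two oxygens and is bonded to the methylene carbons C1 and C6. C4 and C5 are joined by the ring double bond, and C5 also carries the fluorophenyl group. The products are sulfur dioxide and the diene `[CH2:1]=[CH:4][C:5](=[CH2:6])c1cccc(F)c1`. C1-S8 and C6-S8 break in the same step. C1-C4 and C5-C6 each rise to a double bond, and C4-C5 drops to a single bond.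

From these structures the forecaster judged the carbon-sulfur bonds to be fairly strong, and it reasoned that the barrier would have to pay for breaking them. It expected conjugation with the aryl group to trim that barrier a little. The forecaster expected the aryl group on C5 to stabilise the emerging pi system on the C5-C6 side as C6-S8 loosened. The forecaster reasoned that C6-S8 should therefore stretch more than C1-S8. The forecaster expected both distances to lie well beyond their starting lengths. The forecaster reasoned that the reaction would be uphill in electronic energy and that both bonds would have to break a long way before sulfur dioxide could leave. The forecaster pictured the transition state at the middle of the path for that reason.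

Now the calculation, beginning with the two bonds to sulfur. The optimised ring has a C1-S8 distance of 1.84 Å at the reactant end of the path and a C6-S8 distance of 1.84 Å. The calculation then gives a C1-S8 distance of 2.46 Å at the transition state. The forecast of 2.32 Å for C1-S8 came out 0.14 Å too short, which counts as a hit. The other bond comes out with a C6-S8 distance of 2.12 Å. The forecast of 2.48 Å for C6-S8 came out 0.36 Å too long. Set side by side, C6-S8 at the transition state, 2.12 Å, is shorter than C1-S8, 2.46 Å. The forecast that C6-S8 would stretch more than C1-S8 does not hold.

Lengths give one view of the ring, and the electrons give another. Bond orders are Wiberg bond orders in the IAO basis and charges are IAO charges, at B3LYP-D3(BJ)/def2-SVP. Sulfur is bound by C1-S8 with a bond order of 0.28 at the transition state and C6-S8 with a bond order of 0.47. The carbon chain has C1-C4 with a bond order of 1.45, C5-C6 with a bond order of 1.27 and C4-C5 with a bond order of 1.43.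

The charges come next, atom by atom. The sulfur atom carries 1.92 e on S8 at the reactant end of the path and 1.53 e on S8 at the transition state. One methylene end carries -0.44 e on C1 at the reactant end of the path and -0.30 e on C1 at the transition state. The other methylene end carries -0.45 e on C6 at the reactant end of the path and -0.36 e on C6 at the transition state.

The next question is how far each breaking bond has travelled. C1-S8 has covered 63% of the way to its product bond order, and C6-S8 has covered 40% of the way to its product bond order. C1-S8 is further along than C6-S8 at the transition state. On average the two breaking bonds stand at 52% of their change in bond order at the transition state. As for the position of the transition state on the path, the blind forecast that the transition state would be central holds: the saddle point is central. On the route itself, the path runs in one stage.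

Energies close the answer. Barriers are counted from the minimum at the reactant end of the path; unless something else is named they are given in electronic energy with zero-point energy, in the gas phase, at ωB97M-V/def2-TZVP//B3LYP-D3(BJ)/def2-SVP. The overall step comes with a reaction energy in electronic energy with zero-point energy between the minima at the two ends of the path at ωB97M-V/def2-TZVP//B3LYP-D3(BJ)/def2-SVP in the gas phase that comes to 11.5 kcal/mol. The step itself needs a barrier in electronic energy with zero-point energy above the minimum at the reactant end of the path at ωB97M-V/def2-TZVP//B3LYP-D3(BJ)/def2-SVP in the gas phase that comes to 31.9 kcal/mol. The blind forecast of 33.0 kcal/mol for the barrier in electronic energy with zero-point energy above the minimum at the reactant end of the path at ωB97M-V/def2-TZVP//B3LYP-D3(BJ)/def2-SVP in the gas phase came out 1.1 kcal/mol too high, which counts as a hit.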